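Note to self, start with what sits at the reacting atoms in the step as drawn: `C=C(C)[CH2:9][NH:1][CH2:8][C:7](N)=O>>C=C(C)/[CH:9]=[NH+:1]\[CH2-:8].N[CH:7]=O`. C9 is a methylene carbon carrying H9, bonded on one side to N1 and on the other to an alkene carbon that bears a methyl group and a terminal methylene. C8 is the second methylene on N1, and it carries C7, the carbonyl carbon of a primary amide. Its class: steps of two public data sets, computed anew, in which bonds between the same elements form, break and change their order in the same pattern.

The reactant `C=C(C)[CH2:9][NH:1][CH2:8][C:7](N)=O` is a single neutral molecule, a secondary amine: N1 bears one hydrogen and two carbon arms, one ending in the branched alkene, the other in the amide. It comes apart into two species, `C=C(C)/[CH:9]=[NH+:1]\[CH2-:8]` and the formamide `N[CH:7]=O`. Keep track of H9 here: C9-H9 breaks and C7-H9 forms. C8-C7 breaks in the same step, and that is what separates the amide carbon from the rest of the molecule. So two bonds break and one forms. C8-N1 is drawn single on both sides of the arrow. The alkene, its methyl group and the amino group of the amide sit on none of the bonds that change, and no ring appears in any of the three species.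

What is new on the product side: C7 keeps its oxygen and its amino group and now bears the former H9. C9 is down to one hydrogen and is drawn with a double bond to N1, N1 carries a formal positive charge, and C8 carries a formal negative charge.

Gas phase, electronic energies, barriers from the minimum at the reactant end of the path; the geometries come from B3LYP-D3(BJ)/def2-SVP. Between B3LYP/def2-SVP and B3LYP-D3(BJ)/def2-SVP this step's barrier moves by -1.4 kcal/mol: from 68.1 kcal/mol to 66.7 kcal/mol. Its class, 79 steps computed alike, has a median of -0.2 kcal/mol for that change, with eight of ten from -0.6 kcal/mol to +0.7 kcal/mol: this step lies under the lower end of that span. A small median move, -0.2 kcal/mol: what counts on a next step of this class computed alike is the allowance, 0.9 kcal/mol around the barrier at B3LYP/def2-SVP with the median added: it held in eight of ten or more of these steps. This step's own sum, 67.9 kcal/mol, misses its barrier at B3LYP-D3(BJ)/def2-SVP by 1.2 kcal/mol: more than the allowance; without the median added the miss is 1.4 kcal/mol; this step is one of the 79 steps counted.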